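`[CH3:15][c:9]1[n:1][cH:7][o:11][cH:4]1>>[CH2:4]1[C:9](=[N:1][CH:7]=[O:11])[CH2:15]1` is the first reaction and `C1=CC[O:2][CH2:6]CC1>>C1=CC[O+:2]=[C-:6]CC1.[H][H]` is the second reaction. If each barrier is followed from electronic energy all the way to free energy, do the two keep their order, and does the distance between them stay what it was at the start?

What has to be known before any energy is asked for? What each molecule is, and what happens to it. Begin with the first reaction. Its reactant is `[CH3:15][c:9]1[n:1][cH:7][o:11][cH:4]1`. This is an oxazole, a five-membered ring that holds one oxygen and one nitrogen, and it bears a methyl group. The ring atoms are O11, C7, N1, C9 and C4, and the methyl carbon C15 hangs on C9. Which bonds go? C4-O11 breaks, and the ring is open. C15-H15 breaks too: the methyl group gives up one hydrogen. Which bonds come? C4-H15 forms, which puts the hydrogen on the carbon that the oxygen has let go. C15-C4 forms, and now C15, C4 and C9 are joined each to each. What of the four bonds that remain from the old ring? C9-C4 drops to a single bond and C7-N1 drops to a single bond. O11-C7 rises to a double bond and C9-N1 rises to a double bond. The product is `[CH2:4]1[C:9](=[N:1][CH:7]=[O:11])[CH2:15]1`. What is there at the end that was not there at the start? A three-membered ring of carbon atoms, a formyl group, and a double bond from one ring carbon out to the nitrogen that carries that formyl group.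

Now the second reaction. Its reactant is `C1=CC[O:2][CH2:6]CC1`. This is a seven-membered ring with one oxygen in it, a cyclic ether, and with one carbon-carbon double bond that takes no part in the change as drawn. C6 is the methylene carbon next to O2 on the saturated side of the ether, and it carries H6a and H6b. Which bonds go? C6-H6a breaks and C6-H6b breaks, both at the one carbon. Which bond comes? H6a-H6b forms, and the two hydrogens depart in the shape of `[H][H]`. C6-O2 rises to a double bond. What stays is `C1=CC[O+:2]=[C-:6]CC1`. The ring still has its seven members and its carbon-carbon double bond. In the drawing O2 bears a positive formal charge and C6 a negative one, and C6 has no hydrogen left.

Where are the two alike, read off the drawings alone? Each starts from a single ring with an oxygen in it, and each takes hydrogen off a saturated carbon. Where do they part? In the first reaction the ring opens, a hydrogen moves from one carbon to another inside the same molecule, and a new three-membered ring closes. In the second reaction the ring stays closed, two hydrogens go from one carbon, and they join each other. The first reaction has a nitrogen, the second has none. Four bonds form or break in the first reaction, three in the second. That is a long list of differences, and it has to be kept in mind with every number below. One sorting can be stated plainly: the second reaction turns one molecule into two, the first reaction one into one; in both a hydrogen is among the atoms whose bonds form or break.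

From where is a barrier counted, and by what method? Each barrier is counted from the minimum at the reactant end of the path; all stand at ωB97M-V/def2-TZVP on geometries from B3LYP-D3(BJ)/def2-SVP in the gas phase. And the terms that come on top of the electronic energy? Zero-point and thermal terms come from the frequencies at B3LYP-D3(BJ)/def2-SVP, at 298.15 K. The first reaction's barrier in kcal/mol: electronic energy 93.3; with zero-point energy 88.3; enthalpy 88.7; free energy (harmonic, 1 atm) 87.9; free energy (low modes after Grimme, 1 M) 87.9. For the second reaction, in kcal/mol: 92.0 in electronic energy, 85.3 with zero-point energy, 85.4 as an enthalpy, 85.3 as a free energy (harmonic, 1 atm), 85.3 as a free energy (low modes after Grimme, 1 M).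

What does the zero-point energy do to each barrier? In the calculation, adding zero-point energy moves the second reaction's barrier by -6.7 kcal/mol and the first reaction's by -5.0 kcal/mol: the second reaction's step is the lower by 1.7 kcal/mol. And what does the passage from enthalpy to free energy do? Here going from enthalpy to free energy (harmonic, 1 atm) moves the first reaction's barrier by -0.8 kcal/mol and the second's by -0.1 kcal/mol: about the same step in both. Is a zero-point step of such a size common among computed reactions of the same kind? For the one-to-one case, -5.0 kcal/mol is the first reaction's zero-point step; the 5,363 computed reactions in which one molecule stays one have a median of -2.2 kcal/mol, with the first tenth at -3.9 kcal/mol and the last at -0.9 kcal/mol: it lies below the first. Next to it, the second reaction's zero-point step, -6.7 kcal/mol, lies below the first tenth of the 1,588 computed reactions in which one molecule ends as more: median -4.2 kcal/mol, first and last tenth -6.1 kcal/mol and -2.3 kcal/mol. The two free energies of each reaction refer to two standard states; what does that do? A move of the standard state from 1 atm to 1 M changes neither free-energy barrier: one species goes in and one saddle point comes out in each reaction. Now the opening question meets the computed values: the first reaction's barrier is the higher in both: by 1.3 kcal/mol in electronic energy and by 2.6 kcal/mol in free energy (low modes after Grimme, 1 M), a gap wider by 1.3 kcal/mol. How often does a pair of this kind sort its zero-point steps in this way? As in 73 of 100 pairs of this kind, the reaction whose molecule ends as more has the lower zero-point step.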